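Question: when one azide adds to four terminal alkynes that differ in a single group, which quantity goes along with the barrier?

The azide is the same in all four members, `COC[N:9]=[N+:4]=[N-:3]`. N9 carries a methylene with a methoxy group on it, N4 is the middle nitrogen and N3 is the terminal nitrogen. The alkyne of the methoxymethyl member is `COCC[C:7]#[CH:2]`, in which C2 is the terminal carbon with its hydrogen and C7 is the internal carbon with a methylene on it. The labels carry over to the other members. The whole reaction as drawn is `COC[N:9]=[N+:4]=[N-:3].COCC[C:7]#[CH:2]>>COCC[c:7]1[n:3][n:4][n:9](COC)[cH:2]1`. Two bonds form, N9-C2 and N3-C7. The product `COCCc1cn(COC)nn1` holds a five-membered ring of three nitrogens and two carbons, a triazole.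

What differs is the group on the methylene attached to C7, and a saturated methylene stands between every such group and the triple bond. In `[CH:2]#[C:7]CCOC` this is the methoxymethyl group, a second methylene with a methoxy group on it. In `[CH:2]#[C:7]COC(=O)OC` the methoxycarbonyloxy group is joined through an oxygen, and that oxygen carries a carbonyl carbon with a methoxy group. In `[CH:2]#[C:7]CC(F)(F)F` the trifluoromethyl group is a carbon with three fluorines. In `[CH:2]#[C:7]Cc1ncco1` the oxazol-2-yl group is a five-membered ring, joined through the ring carbon that stands between its nitrogen and its oxygen. Three members attach their group through carbon, and the methoxycarbonyloxy member attaches it through oxygen. That oxygen stands two bonds from C7. The ether oxygen of the methoxymethyl member stands three bonds from C7, and so do the fluorines of the trifluoromethyl member and the two ring heteroatoms of the oxazol-2-yl member next to the point of attachment.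

From these structures alone, the forecaster pictured the azide as a fairly electron-rich nucleophilic partner. It argued that the groups would act on the reacting carbons inductively and through space, never by conjugation. It reasoned that whatever lowers the energy of the empty orbital of the alkyne should lower the barrier. The trifluoromethyl group was thought to be the strongest withdrawer here, and that member should have the lowest barrier. The forecaster judged the methoxycarbonyloxy group clearly withdrawing but weaker than three fluorines, and it expected that member to come second. The forecaster judged the oxazol-2-yl ring moderately withdrawing and expected that member to come third. The forecaster reasoned that the ether oxygen of the methoxymethyl member would stand one carbon further away, so its pull on C7 should be the weakest and its barrier the highest.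

For the energies that come next, the level is ωB97M-V/def2-TZVP//B3LYP-D3(BJ)/def2-SVP in the gas phase, the energies are given in electronic energy and a barrier is counted from the separated molecules, unless something else is named. On the barriers themselves, the blind forecast that the barriers would rise in the order the trifluoromethyl member, the methoxycarbonyloxy member, the oxazol-2-yl member and the methoxymethyl member does not hold: in rising order of the barrier in electronic energy above the separated molecules at ωB97M-V/def2-TZVP//B3LYP-D3(BJ)/def2-SVP in the gas phase: the methoxycarbonyloxy member, 16.9 kcal/mol; the trifluoromethyl member, 18.2 kcal/mol, and the oxazol-2-yl member, 18.8 kcal/mol, about the same; the methoxymethyl member, 20.8 kcal/mol. The four members span a range of 3.9 kcal/mol between the lowest and the highest value of the barrier in electronic energy above the separated molecules at ωB97M-V/def2-TZVP//B3LYP-D3(BJ)/def2-SVP in the gas phase in the series.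

How evenly do the two new bonds form at the saddle points? For the analysis of these structures, the bond orders are of Wiberg's kind, in the IAO basis and the charges are IAO charges, at B3LYP-D3(BJ)/def2-SVP. The transition state is early in all four members. The methoxymethyl member comes with a pair of distances: N9-C2 at the transition state of the methoxymethyl member, 2.18 Å, and N3-C7, 2.19 Å, are about the same. Its oxazol-2-yl counterpart reads alike in form: N9-C2 at the transition state of the oxazol-2-yl member, 2.18 Å, and N3-C7, 2.20 Å, are about the same. N3-C7 at the transition state of the trifluoromethyl member, 2.21 Å, is longer than N9-C2, 2.17 Å, and N3-C7 at the transition state of the methoxycarbonyloxy member, 2.24 Å, is longer than N9-C2, 2.14 Å. On progress along the two bonds, at the transition state of the methoxycarbonyloxy member, N9-C2 and N3-C7 are about equally far along.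

The terminal alkyne carbon offers a further comparison between members. The optimised structures carry a charge of -0.21 e on C2 at the transition state of the methoxymethyl member and a charge of -0.20 e on C2 at the transition state of the oxazol-2-yl member. The two remaining members carry a charge of -0.19 e on C2 at the transition state of the trifluoromethyl member and a charge of -0.19 e on C2 at the transition state of the methoxycarbonyloxy member.

Now the reaction energies. In rising order of the reaction energy in electronic energy between the separate, relaxed molecules of the two sides at ωB97M-V/def2-TZVP//B3LYP-D3(BJ)/def2-SVP in the gas phase: the methoxycarbonyloxy member, -78.5 kcal/mol; the oxazol-2-yl member, -76.9 kcal/mol, and the trifluoromethyl member, -76.6 kcal/mol, about the same; the methoxymethyl member, -75.2 kcal/mol. Does the reaction energy go along with the barrier here? Among the four members, in every pair that differs in both, the lower barrier in electronic energy above the separated molecules at ωB97M-V/def2-TZVP//B3LYP-D3(BJ)/def2-SVP in the gas phase goes with the lower reaction energy between the separate, relaxed molecules of the two sides.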